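`[Au+:3]<-1(<-[C:1](c2c([NH2:2])nc(c(C(c3occc3)=O)c2)N)#[C:5]1C)<-[C:4]1N(C=CN1c1c(C(C)C)cccc1C(C)C)c1c(C(C)C)cccc1C(C)C`

Start with the organic partner, a pyridine ring carrying two amino groups, a furyl ketone and a propynyl arm, whose alkyne C1-C5 sits side-on on gold Au3. You see the step here: `[Au+:3]<-1(<-[C:1](c2c([NH2:2])nc(c(C(c3occc3)=O)c2)N)#[C:5]1C)<-[C:4]1N(C=CN1c1c(C(C)C)cccc1C(C)C)c1c(C(C)C)cccc1C(C)C>>[Au:3](<-[C:4]1N(C=CN1c1c(C(C)C)cccc1C(C)C)c1c(cccc1C(C)C)C(C)C)[C:1]1=[C:5](C)[NH2+:2]c2nc(N)c(C(c3occc3)=O)cc12`. N2 belongs to the amino group on the ring carbon next to the one bearing C1, and C5 carries the methyl group. What happens here is the attack of an ortho heteroatom on an aryl alkyne bound to gold. What else sits on the metal? In the starting complex Au3 carries a bis(diisopropylphenyl) imidazolylidene carbene. The other steps of the cycle were not computed. In the drawing C5-N2 forms, and Au3-C5 breaks. The neural network potential OrbMol v2 yielded structures and energies. The whole bears one positive charge overall, and the counterion was left out.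

The forecaster was given the drawing, the kind of step, the method and a note on the starting form, and no number. It pictured the cationic gold holding the alkyne side-on, with the electron-rich carbene firmly bound opposite, its aryl walls too far from the ring closure to interfere much, and its electron supply slipping gold toward C1, the future vinyl carbon. It judged N2 a weak nucleophile, its lone pair delocalized into a pyridine ring that also bore an electron-withdrawing ketone, with the second amino group offsetting this only slightly. It expected the amino group to twist away from the ring to reach C5, the closure of the new ring onto an internal alkyne to be strained, and the methyl on C5 to stabilize positive charge a little and add slight hindrance. From all this it settled on a moderate barrier. The product gained two sigma bonds but lost the amine's electron sharing with the ring and concentrated charge on N2, with nothing present to take a proton, which made the step mildly uphill in its view. An uphill step, it reasoned, implied a fairly late saddle point, with Au3-C5 already stretched well beyond its bound value.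

Now turn to the calculation. OrbMol v2 approximates ωB97M-V/def2-TZVPD; a small network trained at this level on like steps corrected its electronic energies. Zero-point energy is left out of the electronic energies. The scale is gas-phase electronic energy, from the first minimum. The path crosses an activation barrier of 25.2 kcal/mol. The path began from one initial conformer. Counted from the start, the final form is 4.8 kcal/mol higher. How did the forecast fare on energy? The guess for the barrier, 20.0 kcal/mol, was 5.2 kcal/mol too low. The guess for end minus start, 6.0 kcal/mol, turned out 1.2 kcal/mol too high.

What about the new bond? At the saddle point C5-N2 is 2.24 Å, at the end 1.52 Å. On C5-N2 in the transition state the forecaster named 1.85 Å, which is 0.39 Å too short. And the bond that breaks? Au3-C5 moves from 2.22 Å at the start to 2.77 Å at the saddle and to 3.08 Å at the end. The forecast of 2.75 Å for Au3-C5 at the transition state ended up 0.02 Å too short. Follow the other atoms too. Au3-C1 is 2.30 Å at the start, 2.07 Å in the transition structure and 2.04 Å at the end. At the transition state C1-C5 measures 1.26 Å; it is 1.23 Å at the start and 1.34 Å at the end. At the start the angle Au3-C1-C5 is 71°, at the transition state 110°, at the end 130°. The angle C4-Au3-C1 moves from 170° at the saddle to 171° at the end.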